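Here is the problem as it is set. We have the reaction `N[C:5](=[C:4](O)O[CH3:6])[NH2:1]>>[H]/[N:1]=[C:5](\N)[C:4]1(O)O[CH2:6]1.[H][H]`, in which the reactant `[CH3:6]O[C:4](O)=[C:5](N)[NH2:1]` gives the oxirane product `[H]/[N:1]=[C:5](\N)[C:4]1(O)[CH2:6]O1` and dihydrogen. How high is the barrier, and what are the lengths of H1-H6, C6-C4, C6-H6 and N1-H1 at the transition state?

The RGD1 data set reports no path followed from this saddle point at a DFT level; it assigned the saddle point to this reaction with a trained classifier. The saddle point and the energies are the set's: electronic energies at B3LYP-D3/TZVP in the gas phase, each side as the set optimised it, each molecule on its own. Ours, at B3LYP-D3(BJ)/def2-SVP on the set's geometries, are the bond orders (Wiberg, IAO basis) and the IAO charges.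

Let us read the structures. In the reactant, H6 sits on the methoxy carbon C6 and H1 on the amino nitrogen N1. In the product, the two hydrogens are bonded to each other. So C6-H6 breaks, N1-H1 breaks, H1-H6 forms, and C6-C4 forms, which closes a three-membered ring of C6, C4 and the ether oxygen. The double bond drawn between C4 and C5 in the reactant is drawn between C5 and N1 in the product. The reacting atoms N1, C5, C4, C6, H6 and H1 form a ring of six atoms at the transition state.

What would we say without a computer? The forecaster reasoned that two hydrogens would have to come close while their old bonds remain substantial. It reasoned that bending C6 toward C4 over the ether oxygen should add further cost. The forecaster judged that the amino and hydroxyl groups could not offset this, so it expected a barrier like that of thermal dehydrogenations of amines. It expected C6-C4 to be only partly formed, and it expected N1-H1 to be stretched but not wholly broken.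

Now the height. For this step the calculation gives a barrier of 90.1 kcal/mol above the reactant. On the barrier: the blind forecast of 85.0 kcal/mol for the barrier lies 5.1 kcal/mol under the calculated value. The calculation also gives a 26.2 kcal/mol reaction energy. For the back reaction we have a reverse barrier above the separate products that comes to 63.8 kcal/mol.

Next we ask where the atoms stand. The calculated saddle point shows lengths of 0.87 Å for H1-H6 and 1.99 Å for C6-C4 and 1.76 Å for C6-H6 and 1.55 Å for N1-H1 at the transition state. On the ring-closing bond: the forecast of 2.15 Å for C6-C4 is 0.16 Å longer than the calculated value. On the bond from nitrogen to hydrogen: the forecast of 1.40 Å for N1-H1 is 0.15 Å shorter than the calculated value and counts as a hit.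

How far has each bond come? In bond order, C6-C4 has made 42% of its change in bond order, and N1-H1 has made 70% of its change in bond order. For the pair that makes dihydrogen and the carbon-hydrogen bond, H1-H6 has made 63% of its change in bond order, and C6-H6 has made 73% of its change in bond order. On the ring closure against the nitrogen-hydrogen bond: N1-H1 is further along than C6-C4 at the transition state. As for the kind of transition state, this is a late transition state.

In short: a barrier of 90.1 kcal/mol above the reactant at B3LYP-D3/TZVP; H1-H6 at 0.87 Å and C6-C4 at 1.99 Å and C6-H6 at 1.76 Å and N1-H1 at 1.55 Å at the transition state.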